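The forecaster thought first about what the step gives up and what it gains. The step is drawn as `C[C:5](=[O:4])[SiH2:6]c1ccccn1>>C[C:5][O:4][SiH2:6]c1ccccn1`.

The step drawn here, read from left to right, is a 1,2-shift of silicon from carbon to oxygen in an acylsilane.

On the left, C5 carries the methyl group, is double-bonded to O4 and is bonded to Si6. Si6 also bears two hydrogens and a pyridine ring, joined through the ring carbon next to the nitrogen. On the right, C5 still carries the methyl group and O4, and Si6 is bonded to O4. Si6-O4 forms, Si6-C5 breaks, and C5-O4 drops to a single bond.

What should such a trade cost? The forecaster reasoned that a carbonyl group and a strong silicon-carbon bond were given up for a silicon-oxygen bond and a carbene centre. It thought the silicon-oxygen bond very strong, but it judged that the product should lie well above the reactant.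

What should the saddle point look like? The forecaster pictured silicon bridging C5 and O4, partly bonded to both. It expected the ring nitrogen to lean toward silicon there and to lower the barrier somewhat. The forecaster inferred a late, product-like transition state, with Si6-C5 largely broken and Si6-O4 already fairly short.

How high is the climb? What follows is electronic energy at PBE0-D3(BJ)/def2-TZVP on geometries from B3LYP-D3(BJ)/def2-SVP in the gas phase wherever nothing else is named, with each barrier counted from the reactant at its lowest located minimum. On the geometries optimised at B3LYP-D3(BJ)/def2-SVP, the saddle point's and those of the minima on both sides, the barrier in electronic energy above the reactant at its lowest located minimum in the gas phase comes to 35.9 kcal/mol at B3LYP-D3(BJ)/def2-SVP, 35.7 kcal/mol at PBE0-D3(BJ)/def2-SVP, 35.7 kcal/mol at ωB97X-D/6-311+G(d,p), 35.8 kcal/mol at ωB97X-D/def2-SVP and 31.5 kcal/mol at PBE0-D3(BJ)/def2-TZVP. The blind forecast of 30.0 kcal/mol for the barrier in electronic energy above the reactant at its lowest located minimum at PBE0-D3(BJ)/def2-TZVP//B3LYP-D3(BJ)/def2-SVP in the gas phase came out 1.5 kcal/mol too low, which counts as a hit.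

The step as a whole comes with a reaction energy of 31.8 kcal/mol in electronic energy between the separate, relaxed molecules of the two sides at PBE0-D3(BJ)/def2-TZVP//B3LYP-D3(BJ)/def2-SVP in the gas phase.

Does a continuum medium shift the climb? Going from the gas phase to the SMD (solvation model based on density) continuum model of acetonitrile at B3LYP-D3(BJ)/def2-SVP, in electronic energy, moves the barrier, counted from the reactant at its lowest located minimum, by 0.2 kcal/mol, which counts as about the same. Going from the gas phase to the SMD (solvation model based on density) continuum model of toluene at B3LYP-D3(BJ)/def2-SVP, in electronic energy, moves the barrier, counted from the reactant at its lowest located minimum, by 0.4 kcal/mol, which counts as about the same.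

What of the bond that breaks? The path opens with Si6-C5 measuring 1.95 Å at the reactant end of the path. The saddle point has Si6-C5 measuring 2.11 Å at the transition state. The forecast of 2.25 Å for Si6-C5 came out 0.14 Å too long, which counts as a hit.

And the bond that forms? The path closes with Si6-O4 measuring 1.74 Å at the product end of the path. In the optimised saddle point the calculation has Si6-O4 measuring 1.81 Å at the transition state. The forecast of 1.90 Å for Si6-O4 came out 0.09 Å too long, which counts as a hit.

Where does the charge go? The charges are IAO charges and the bond orders are of Wiberg's kind, in the IAO basis, at B3LYP-D3(BJ)/def2-SVP. Silicon comes first, with 0.70 e on Si6 at the reactant end of the path set beside 0.94 e on Si6 at the transition state. The carbon has 0.15 e on C5 at the reactant end of the path set beside 0.07 e on C5 at the transition state. The oxygen has -0.39 e on O4 at the reactant end of the path set beside -0.48 e on O4 at the transition state.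

How far have the bonds come at the saddle point? The computed structure carries an Si6-O4 bond order of 0.46, an Si6-C5 bond order of 0.44 and a C5-O4 bond order of 1.56. Si6-O4 has made 68% of its change in bond order, and Si6-C5 has made 54% of its change in bond order. The two forming and breaking bonds have made 61% of their change in bond order on average, with a synchronicity of 0.89 at the transition state. The blind forecast that the transition state would be late holds: this is a late transition state.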